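`CC[c:4]1o[cH:1][cH:2][cH:9]1.c1cc(C[CH:8]=[O:6])co1`

How far does the barrier of this reaction shift if I keep the structures and change the level of theory?

Start with the ring of six reacting atoms at the saddle point, C1, C2, C9, C4, O6 and C8, in which the bonds change. The step as drawn is `CC[c:4]1o[cH:1][cH:2][cH:9]1.c1cc(C[CH:8]=[O:6])co1>>CC[C@@:4]12O[C@@H:1]([CH:2]=[CH:9]1)[C@H:8](Cc1ccoc1)[O:6]2`. On the left, the first molecule is a five-membered ring with one oxygen in it. C4 is the ring carbon that carries the ethyl group, and C1 is the other carbon joined to the ring oxygen. C2 sits on C1 and C9 sits on C4. The second molecule is an aldehyde whose methylene group is joined to another five-membered ring with one oxygen. C8 is the aldehyde carbon and O6 is its oxygen. Reading across to the right, two bonds form: C1-C8 forms, and C4-O6 forms. In the same step C2-C9 rises to a double bond, C1-C2 drops to a single bond, C9-C4 drops to a single bond, and C8-O6 drops to a single bond.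

As drawn, from left to right, this step is a hetero-Diels-Alder reaction of a diene with a heterodienophile.

The saddle point and the minima on both sides were optimised at B3LYP-D3(BJ)/def2-SVP in gas phase, so that is the geometry's own level. The other two levels, M06-2X/6-31G(d) and ωB97X-D/def2-SVP, are single points on those same structures. Three questions are open. What does going to M06-2X/6-31G(d) do to the barrier? What does going to ωB97X-D/def2-SVP do to it? And where do the two sides of the reaction stand relative to each other at each level?

Here the level is B3LYP-D3(BJ)/def2-SVP in the gas phase, energies are told in electronic energy and a barrier is measured from the separated molecules, save where something else is named. Take the shifts in the order just named. From B3LYP-D3(BJ)/def2-SVP to M06-2X/6-31G(d)//B3LYP-D3(BJ)/def2-SVP the barrier, counted from the separated molecules, moves by 0.7 kcal/mol: the two values count as about the same; both barriers are in electronic energy in the gas phase. The other single point comes next, and from B3LYP-D3(BJ)/def2-SVP to ωB97X-D/def2-SVP//B3LYP-D3(BJ)/def2-SVP the barrier, counted from the separated molecules, moves by 1.0 kcal/mol: the two values count as about the same; both barriers are in electronic energy in the gas phase.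

With both shifts in hand, the barriers themselves can stand side by side, in the same order, with the geometry's own level at the head. One set of structures, the saddle point and the minima on both sides as optimised at B3LYP-D3(BJ)/def2-SVP, gives a barrier in electronic energy above the separated molecules in the gas phase of 19.3 kcal/mol at B3LYP-D3(BJ)/def2-SVP, 18.6 kcal/mol at M06-2X/6-31G(d) and 20.3 kcal/mol at ωB97X-D/def2-SVP.

The last question concerns the two sides of the reaction as wholes. The optimised structures give a 1.6 kcal/mol reaction energy in electronic energy between the separate, relaxed molecules of the two sides at B3LYP-D3(BJ)/def2-SVP in the gas phase. Beside it stands a -5.9 kcal/mol reaction energy in electronic energy between the separate, relaxed molecules of the two sides at M06-2X/6-31G(d)//B3LYP-D3(BJ)/def2-SVP in the gas phase. The remaining single point gives a -2.8 kcal/mol reaction energy in electronic energy between the separate, relaxed molecules of the two sides at ωB97X-D/def2-SVP//B3LYP-D3(BJ)/def2-SVP in the gas phase.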